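`C=C[C:8]#[N+:1][O-:2].C/[CH:6]=[N:9]/c1ccccc1`

The ring of atoms in which the bonds change is where I look, and at the saddle point it has five members, C8, N1, O2, C6 and N9, all of them labelled in the reaction as drawn: `C=C[C:8]#[N+:1][O-:2].C/[CH:6]=[N:9]/c1ccccc1>>C=C[C:8]1=[N:1][O:2][C@@H:6](C)[N:9]1c1ccccc1`. The step drawn here, read from left to right, is a 1,3-dipolar cycloaddition of a nitrile oxide to an imine.

On the left stand two small molecules. `C=C[C:8]#[N+:1][O-:2]` is the nitrile oxide: a chain of three atoms, C8, N1 and O2, with C8 triple-bonded to N1 and O2 singly bonded to N1. N1 carries the formal plus charge and O2 the formal minus charge. A vinyl group sits on C8, and that carbon bears nothing else. The vinyl double bond stands outside the reacting atoms and is drawn unchanged in the product. `C/[CH:6]=[N:9]/c1ccccc1` is the imine, with C6 double-bonded to N9. C6 carries a methyl group and one hydrogen, and N9 carries a phenyl ring.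

As drawn, the ends of the two molecules pair up like this. The imine nitrogen N9 joins the nitrile carbon C8, so C8-N9 forms. The oxide oxygen O2 joins the imine carbon C6, so O2-C6 forms. C8-N1, a triple bond on the left, is a double bond on the right, and N9-C6 drops to a single bond.

The product has a new ring running C8, N1, O2, C6, N9 and back to C8, and both formal charges are gone. C8 now bears the vinyl group and the double bond to N1, N9 bears the phenyl ring and three single bonds, and C6 is a stereocentre with its methyl group and its hydrogen.

Both barriers count from the separated molecules, at B3LYP-D3(BJ)/def2-SVP in the gas phase, with geometries and harmonic frequencies of that level; in this class two molecules meet at the saddle point. Vibrations keep half a quantum each even at absolute zero: the zero-point energy; its change on the way to the saddle point goes into the barrier. This reaction's barrier: 3.9 kcal/mol in electronic energy, 4.9 kcal/mol with zero-point energy; the correction is +1.0 kcal/mol. Over 57 counted reactions of the class: a median of +0.8 kcal/mol, +0.5 kcal/mol to +1.4 kcal/mol for four in five. Adding 0.8 kcal/mol to the electronic barrier of each of these reactions gave the one with zero-point energy to within 0.6 kcal/mol in at least four cases in five: the margin to keep. Here: 3.9 kcal/mol plus 0.8 kcal/mol makes 4.7 kcal/mol, against 4.9 kcal/mol computed: 0.2 kcal/mol apart, inside the margin.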